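Start with what is drawn. The reactant `C1=N[CH2:4][CH2:5][O:7]1` is a five-membered ring. It holds an imine carbon flanked by nitrogen and by oxygen, and two saturated carbons. C4 is the methylene carbon attached to nitrogen. C5 is the neighbouring ring carbon; it is attached to O7 and carries H5. In the product `C(=N/[CH3:4])/[O+:7]=[CH-:5]` the ring is open. C5-C4 breaks, C5-H5 breaks, and C4-H5 forms, so C4 ends as a methyl group on the imine nitrogen. C5 is left at the end of the chain with one hydrogen and O7 as its only other neighbour, and the drawing gives it a formal negative charge next to a formally positive O7.

What would one make of this from the structures alone? The forecaster reasoned that the step is the reverse of a carbene inserting into a carbon-hydrogen bond. It reasoned that two strong bonds are traded for one new bond to hydrogen and a lone pair on carbon, so that the step should be strongly uphill. Donation from the oxygen was expected to soften the cost but not to remove it. The barrier was therefore expected to be very high, and it should sit just above the product. The forecaster argued that in the forward insertion the hydrogen leads and the carbon-carbon bond closes afterwards. Run backwards, C5-C4 should then open ahead of the formation of C4-H5. With the product so high in energy, the transition state was expected to be late. The forecaster concluded that the hydrogen would move only once the skeleton had opened, so that the path would run in two stages.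

Now to the computed path, with two conventions fixed beforehand: barriers are counted from the minimum at the reactant end of the path; unless something else is named they are given in electronic energy, in the gas phase, at B3LYP-D3(BJ)/def2-SVP. Also, the bond orders are of Wiberg's kind, in the IAO basis.

The place to look near the start is the ring bond between the two saturated carbons, and where H5 stands relative to C4: at 6% of the stretch of the path in which the bonds change the electronic energy at B3LYP-D3(BJ)/def2-SVP in the gas phase is 46.2 kcal/mol above the minimum at the reactant end of the path, with C4-H5 at 2.30 Å (bond order 0.00), C5-H5 at 1.09 Å (0.95), C5-C4 at 2.13 Å (0.82).

Next, look beyond the top of the path, at which carbon has H5 and at what remains between C5 and C4: at 74% of that stretch the energy is 84.4 kcal/mol, with C4-H5 at 1.16 Å (bond order 0.76), C5-H5 at 1.66 Å (0.19), C5-C4 at 2.51 Å (0.15).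

How high is the top itself? The path's summit corresponds to a barrier of 85.8 kcal/mol in electronic energy above the minimum at the reactant end of the path at B3LYP-D3(BJ)/def2-SVP in the gas phase. A single-point energy on the same geometries yields a barrier of 89.5 kcal/mol in electronic energy above the minimum at the reactant end of the path at ωB97M-V/def2-TZVP//B3LYP-D3(BJ)/def2-SVP in the gas phase. Against the first of these values, the blind forecast of 80.0 kcal/mol for the barrier in electronic energy above the minimum at the reactant end of the path at B3LYP-D3(BJ)/def2-SVP in the gas phase was 5.8 kcal/mol too low.

Where along the bond changes does the summit stand? The blind forecast that the transition state would be late holds: judged by how far the bond changes have come, the transition state is late.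

Turning to the sequence of the bond events: the forecast that C5-C4 would change before C4-H5 along the path has the numbers leaning in its favour: they put C5-C4 ahead, though not by enough on every measure for a firm call.

As for the form of the path, the forecast that the path would run in two stages does not hold: the path has a single stage.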